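The cyanomethyl member: `N#CC[N+:10](=[CH2:2])[CH-:4][C:5]1=[C:6]([CH3:3])CCCC1>>N#CC[N:10]([CH3:2])/[CH:4]=[C:5]1/CCCC[C:6]1=[CH2:3]`

The difluoromethyl member: `FC(F)[N+:10](=[CH2:2])[CH-:4][C:5]1=[C:6]([CH3:3])CCCC1>>FC(F)[N:10]([CH3:2])/[CH:4]=[C:5]1/CCCC[C:6]1=[CH2:3]`

Each of the two reactions drawn here, read from left to right, is a [1,6] shift of hydrogen from a methyl group, cis to the dipole on the far carbon of the vinyl group, to the methylene end of a vinyl azomethine ylide, giving an N-methyl-1-aminodiene.

One thing differs between the two drawings: the group on N10, a cyanomethyl group in the cyanomethyl member and a difluoromethyl group in the difluoromethyl member. Each reactant is an ylide, with a formal plus charge on N10 and a formal minus charge on C4. N10 is double-bonded to the methylene carbon C2 and single-bonded to C4. C4 is bonded to C5, and C5 and C6 share the double bond of a six-membered carbon ring. C6 also bears the methyl carbon C3, and H3 is one of the hydrogens on C3.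

In both members, H3-C3 breaks and H3-C2 forms. In the same step, N10-C2 drops to a single bond, C5-C4 rises to a double bond, C6-C5 drops to a single bond and C3-C6 rises to a double bond. The varied group sits on N10, next to C2, the atom that takes up H3. N10 keeps all three of its bonded neighbours, and the atoms of the group itself take part in none of these bond changes. Each product is an uncharged amine: N10 carries the new methyl group, the varied group and C4, and the ring bears C5-C4 and C3-C6 as two exocyclic double bonds.

The zero of both barriers is the reactant at its lowest located minimum; each structure is optimised at B3LYP-D3(BJ)/def2-SVP, and the harmonic frequencies are computed on it at the same level; the barriers are given at B3LYP-D3(BJ)/def2-SVP, in the gas phase, all of them; no lower barrier is named where the two lie within 1.0 kcal/mol; a free energy here means 298.15 K and an ideal gas at 1 atm for every molecule.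

The cyanomethyl member's barrier stands at 4.4 kcal/mol and the difluoromethyl member's at 2.6 kcal/mol in electronic energy; the gap is 1.8 kcal/mol, and the lower barrier is the difluoromethyl member's.

In free energy the barrier is 3.7 kcal/mol for the cyanomethyl member and 2.5 kcal/mol for the difluoromethyl member; the difluoromethyl member's is the lower by 1.2 kcal/mol.

The change from electronic energy to free energy moves the cyanomethyl member's barrier by -0.7 kcal/mol and the difluoromethyl member's by -0.1 kcal/mol: the gap (the difluoromethyl member's barrier less the cyanomethyl member's) goes from -1.8 kcal/mol to -1.2 kcal/mol and so moves by 0.6 kcal/mol.

Over 58 counted pairs, made of 63 reactions of this class, the sizes of the moves have these medians: 0.5 kcal/mol for a barrier, 0.4 kcal/mol for a gap; for eight of ten gaps the move is 0.8 kcal/mol or less; the order that is called in electronic energy, in 32 pairs, stands in free energy in 24, is turned round in none and is too close to call in 8; this pair is among those counted.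

Should a further pair of this class come up, the gap in free energy is usually found within 0.8 kcal/mol of the gap in electronic energy; a barrier by itself moves by 0.5 kcal/mol in the median, more than a gap (0.4 kcal/mol) but less than twice as far; none of these numbers says how accurate the harmonic treatment is.

Here the gap moves by 0.6 kcal/mol, which is within the allowance of 0.8 kcal/mol; the difluoromethyl member has the lower barrier in electronic energy and in free energy alike: the order holds.

How often such an estimate holds was counted on some computed cases of the class; for further cases it may hold less often.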